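In the reactant `COC(OC)[C:2]#[N+:7][N-:6][CH:3]=[CH2:5]`, C2 carries a dimethoxymethyl group, whose own carbon bears one hydrogen and two methoxy groups, and N6 carries a vinyl group, made up of C3 with one hydrogen and C5 with two. The five atoms C2, N7, N6, C3 and C5 form an open chain in that order. C2 has a triple bond to N7, which bears the formal positive charge; N6 bears the formal negative charge and has no hydrogen; C3-C5 is a double bond. One end of the chain is therefore a carbon with a single substituent, and the other is a methylene end. The reaction as drawn is `COC(OC)[C:2]#[N+:7][N-:6][CH:3]=[CH2:5]>>COC(OC)[C:2]1=[N:7][N:6]=[CH:3][CH2:5]1`. The step drawn here, read from left to right, is a 1,5-electrocyclisation of an N-vinyl nitrile imine. One bond forms: C2-C5 joins the two ends of the chain. The other drawn changes are changes of bond order along the chain. C3-C5 drops to a single bond, N6-C3 rises to a double bond, and C2-N7 passes from a triple bond to a double bond. No atom is gained or lost, no hydrogen moves, and the dimethoxymethyl group stays on C2. The product `COC(OC)[C:2]1=[N:7][N:6]=[CH:3][CH2:5]1` is a five-membered ring of three carbons and two adjacent nitrogens, closed by the new C2-C5 bond. It holds two carbon-nitrogen double bonds and no formal charges, and C5 is now a ring methylene. Counted from the reactant at its lowest located minimum: electronic energies, gas phase, geometries from B3LYP-D3(BJ)/def2-SVP throughout. 16.5 kcal/mol at B3LYP-D3(BJ)/def2-SVP, 15.9 kcal/mol at B3LYP-D3(BJ)/def2-TZVP: this step's barrier moves by -0.6 kcal/mol between the two. For that change the class's median is -1.2 kcal/mol over 100 steps computed alike; eight of ten lie between -1.5 kcal/mol and -0.8 kcal/mol; this step lies over the upper end of that span. Add the class's median to a barrier at B3LYP-D3(BJ)/def2-SVP: in eight of ten or more of these steps the sum lay within 0.4 kcal/mol of the barrier at B3LYP-D3(BJ)/def2-TZVP; on a next step of the class allow for as much. This step's own sum, 15.3 kcal/mol, misses its barrier at B3LYP-D3(BJ)/def2-TZVP by 0.6 kcal/mol: more than the allowance; taken as it is, the barrier at B3LYP-D3(BJ)/def2-SVP misses that at B3LYP-D3(BJ)/def2-TZVP by 0.6 kcal/mol; this step is one of the 100 steps counted.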